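The question is which bonds change in `COC(=O)[C:6](/[CH:1]=[N:9]/C(OC)OC)=[N+:4]=[N-:7]>>COC(=O)[c:6]1[cH:1][n:9](C(OC)OC)[n:7][n:4]1`, and what barrier this step has. As drawn, from left to right, this step is a ring closure of an alpha-diazoimine to a 1,2,3-triazole. N9-N7 has to be made, and no bond has to be broken. The reactant is an open chain. Its C6 carries the methyl ester group and the diazo group and is singly bonded to C1. In the diazo group C6 is doubly bonded to N4, and N4 is doubly bonded to the terminal N7; N4 bears a formal positive charge, N7 a formal negative one. C1 carries one hydrogen and is doubly bonded to N9, the imine nitrogen, whose other substituent is a dimethoxymethyl group: a carbon with one hydrogen and two methoxy groups. N7 and N9 are the two ends of this chain, and the new bond between them closes a five-membered ring of N9, N7, N4, C6 and C1. The product is a neutral triazole with no formal charges. Drawn with alternating bonds, N9-C1 and C6-N4 drop to single bonds and C1-C6 rises to a double bond. Barriers are told in electronic energy, at B3LYP-D3(BJ)/def2-SVP; as its zero a barrier has the reactant at its lowest located minimum; nothing was optimised in a solvent model: the gas-phase geometries are kept, and the energy in such a model is computed on them as they are. The barrier of this step is 8.2 kcal/mol in a conductor-like polarizable continuum model of acetonitrile, 7.5 kcal/mol in the SMD (solvation model based on density) continuum model of acetonitrile: a change of -0.7 kcal/mol. Looking at all 92 counted steps of this class, this change of model moves the barrier by -0.6 kcal/mol in the median; -0.7 kcal/mol to -0.4 kcal/mol covers eight of ten steps; this step belongs to those counted and lies at the lower edge of that span. Should a further step of the class come up, to get the barrier in the SMD model of acetonitrile, take 0.6 kcal/mol off the one in the conductor-like model of acetonitrile, plus or minus 0.2 kcal/mol (so far does the span reach from its median); the margin is as wide as the shift scatters in the class and says nothing of a model's accuracy. On the present step 8.2 kcal/mol less 0.6 kcal/mol comes out at 7.6 kcal/mol; the barrier computed in the SMD model of acetonitrile is 7.5 kcal/mol, a distance of 0.1 kcal/mol, inside the margin; the barrier in the conductor-like model of acetonitrile, left as it is, lies 0.7 kcal/mol from the value computed in the SMD model of acetonitrile.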